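Two carbonyl groups stand side by side in the step `CC(O)[C:7](=O)[C:5](=[O:4])[N:3](C)C>>[O+:4]#[C-:5].CC(O)[C:7](=O)[N:3](C)C`: C5 carries the doubly bonded O4 and the dimethylamide nitrogen N3, and C7 carries a ketone oxygen and a carbon bearing a hydroxyl group, a methyl group and a hydrogen. Steps of two public data sets, computed anew, with the same pattern of forming, breaking and order-changing bonds between the same elements make up its class. The reactant `CC(O)[C:7](=O)[C:5](=[O:4])[N:3](C)C` is an alpha-keto amide with an open chain of four carbon atoms, running from the methyl end through the hydroxyl-bearing carbon to C7 and on to C5. N3 bears two methyl groups and C5 and has no hydrogen on it. Every neighbour of C5 is a reacting atom, whereas C7 also has two neighbours that stay in place: its ketone oxygen and the hydroxyl-bearing carbon. The reactant is a single neutral molecule, and the step gives two products from it. C7-C5, the link between the two carbonyl carbons, breaks. N3-C5, the amide bond of the reactant, breaks in the same step. N3-C7 forms, and the nitrogen passes from one carbonyl carbon to its neighbour. C5 and O4 depart as carbon monoxide, `[C-:5]#[O+:4]`, drawn with a triple bond between them, a formal negative charge on C5 and a formal positive charge on O4. The other product, `CC(O)[C:7](=O)[N:3](C)C`, has C7 as its amide carbon, now bonded to N3. At the saddle point N3, C5 and C7, three of the four labelled atoms, form a ring, and C5-O4 lies outside it. Electronic energies in the gas phase, barriers from the minimum at the reactant end of the path; both levels on geometries from B3LYP-D3(BJ)/def2-SVP. At M06-2X/def2-TZVP this step's barrier is 60.7 kcal/mol, at ωB97M-V/def2-TZVP 61.2 kcal/mol: a move by +0.5 kcal/mol. In its class, 58 steps computed alike, the same change comes to +0.1 kcal/mol in the median and to between -0.9 kcal/mol and +0.8 kcal/mol in eight of ten: this step lies inside that span. The class's median move, +0.1 kcal/mol, is small: what counts on a next step of this class computed alike is the allowance: the barrier at M06-2X/def2-TZVP with the median added came within 1.0 kcal/mol of the barrier at ωB97M-V/def2-TZVP in eight of ten or more of these steps. This step's own sum, 60.8 kcal/mol, misses its barrier at ωB97M-V/def2-TZVP by 0.4 kcal/mol: within the allowance; without the median added the miss is 0.5 kcal/mol; this step is one of the 58 steps counted.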